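`CC(C)CC[CH2:9][C:2](=O)[N:3]=[N+:5]=[N-:4]`

I start with what is drawn. C2 is a carbonyl carbon. It carries its oxygen, the alkyl chain through C9, and the azide group through N3. C9 is a methylene carbon, and the chain behind it ends in a carbon with two methyl groups. N3 is bonded to N5, and N5 to the terminal N4. The step as drawn is `CC(C)CC[CH2:9][C:2](=O)[N:3]=[N+:5]=[N-:4]>>CC(C)CC[CH2:9][N:3]=[C:2]=O.[N:5]#[N:4]`.

The step drawn here, read from left to right, is a Curtius rearrangement.

Now I read the bonds off the two sides. One bond forms and two break. C9-N3 forms. C9-C2 breaks. N3-N5 breaks. C2-N3 rises to a double bond. N5-N4 rises to a triple bond. C2 keeps its oxygen and ends between that oxygen and N3.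

The saddle point and the minima on both sides were optimised at B3LYP-D3(BJ)/def2-SVP. Two further levels enter here: M06-2X/6-311+G(d,p) and ωB97X-D/6-311+G(d,p). Each of them is a single point on those optimised structures. That leaves me two open questions. How high is the barrier at each level? And how large is the difference between each single point and the level of the optimisation?

What follows is electronic energy at B3LYP-D3(BJ)/def2-SVP in the gas phase wherever nothing else is named, with each barrier counted from the reactant at its lowest located minimum. I begin with the optimisation's own number: the calculation puts the step at a barrier of 35.8 kcal/mol in electronic energy above the reactant at its lowest located minimum at B3LYP-D3(BJ)/def2-SVP in the gas phase. The next entry on my list is a barrier of 29.5 kcal/mol in electronic energy above the reactant at its lowest located minimum at M06-2X/6-311+G(d,p)//B3LYP-D3(BJ)/def2-SVP in the gas phase. Then I write down a barrier of 31.3 kcal/mol in electronic energy above the reactant at its lowest located minimum at ωB97X-D/6-311+G(d,p)//B3LYP-D3(BJ)/def2-SVP in the gas phase.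

Now the product side. I note a reaction energy in electronic energy between the separate, relaxed molecules of the two sides at B3LYP-D3(BJ)/def2-SVP in the gas phase that comes to -43.2 kcal/mol. Beside it goes a reaction energy in electronic energy between the separate, relaxed molecules of the two sides at M06-2X/6-311+G(d,p)//B3LYP-D3(BJ)/def2-SVP in the gas phase that comes to -52.7 kcal/mol. Then comes a reaction energy in electronic energy between the separate, relaxed molecules of the two sides at ωB97X-D/6-311+G(d,p)//B3LYP-D3(BJ)/def2-SVP in the gas phase that comes to -50.1 kcal/mol.

I return to the barrier and take the shifts one at a time, in the same order. Set against B3LYP-D3(BJ)/def2-SVP, M06-2X/6-311+G(d,p)//B3LYP-D3(BJ)/def2-SVP lowers the barrier, counted from the reactant at its lowest located minimum, by 6.3 kcal/mol, both in electronic energy in the gas phase. For the remaining single point, set against B3LYP-D3(BJ)/def2-SVP, ωB97X-D/6-311+G(d,p)//B3LYP-D3(BJ)/def2-SVP lowers the barrier, counted from the reactant at its lowest located minimum, by 4.5 kcal/mol, both in electronic energy in the gas phase.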